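Which bonds have to be made and broken in `CC[CH:9]=[C:6]=O.C1C[CH:5]=[CH:4]O1>>CC[C@H:9]1[C:6](=O)[C@@H:5]2CCO[C@H:4]12`?

As drawn, from left to right, this step is a [2+2] cycloaddition of a ketene with an alkene to a cyclobutanone.

Two bonds form, C9-C4 and C6-C5, and each joins a carbon of one molecule to a carbon of the other. No bond is lost altogether. C9-C6 drops to a single bond, and C5-C4 drops to a single bond.

What are the two molecules on the left? The ketene `CC[CH:9]=[C:6]=O` is an open chain whose cumulated double bonds run from C9 through C6 to the oxygen. The alkene `C1=COCC1` is a five-membered ring holding one oxygen.

What sits at the reacting carbons? C9, which bears the ethyl group, pairs with C4, which bears the ring oxygen. C6, which bears the ketene oxygen, pairs with C5, which bears the ring methylene.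

What stands on the right? The cyclobutanone `CC[C@H:9]1[C:6](=O)[C@@H:5]2CCO[C@H:4]12` holds a four-membered ring with a five-membered ring fused to it. The two rings share the edge C5-C4. Three carbons of the product, C9, C5 and C4, are drawn with a defined configuration.

The class is one in which two molecules become one; a reaction energy here is the product side's energy less the reactant side's, taken between the separate, relaxed molecules of the two sides; a single level serves throughout, B3LYP-D3(BJ)/def2-SVP in the gas phase, for geometries and harmonic frequencies too; free energies are for ideal gases at 298.15 K, each species at 1 atm. In electronic energy the reaction energy is -28.8 kcal/mol, in free energy -11.2 kcal/mol: this step's correction comes to +17.6 kcal/mol. +14.7 kcal/mol is the entropy term by itself: two freely moving molecules have become one, which trades translation and rotation for vibration; the rest of the correction, +2.9 kcal/mol, is zero-point energy and thermal enthalpy. Whatever the class, over 22,021 computed steps in which two molecules become one, the largest with 28 non-hydrogen atoms, the middle one of the corrections is +18.1 kcal/mol; four in five stay between +16.1 kcal/mol and +19.7 kcal/mol; where no class is known, add 18.1 kcal/mol to the electronic reaction energy and keep a margin of 2.0 kcal/mol. The margin is too narrow for some kinds of joining, though, whose correction is only about 15 kcal/mol. In this class by itself 85 steps are counted: a median correction of +17.1 kcal/mol, with four in five from +16.0 kcal/mol to +18.3 kcal/mol; the step told here stands inside that range. To estimate the reaction energy in free energy of a further step of this class, add 17.1 kcal/mol to its electronic reaction energy and allow 1.2 kcal/mol, as far as that range reaches from the median; such a margin covers the correction alone and says nothing of how accurate either reaction energy is. This step by the coarser rule: -10.7 kcal/mol, against -11.2 kcal/mol from the calculation, a gap of 0.5 kcal/mol, inside that rule's margin of 2.0 kcal/mol. By the class's rule the estimate is -28.8 kcal/mol plus 17.1 kcal/mol, or -11.7 kcal/mol: a gap of 0.5 kcal/mol to the computed -11.2 kcal/mol, inside that rule's margin of 1.2 kcal/mol; of the two rules neither lands nearer.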